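In the drawing `C=[N:5]C(C)=[CH2:7]>>[H]/[C-:7]=C(\C)[NH+:5]=C`, N5 and C7, the two reacting atoms, flank one carbon, and that carbon bears a methyl group. A hydrogen-nitrogen bond forms and a carbon-hydrogen bond breaks: this step and the other members of its class, steps that start from one molecule, taken from two public data sets and computed anew, share this pattern of bonds. Membership goes by the changing bonds and by which of them share an atom, not by what else the molecule bears; the largest member has 9 non-hydrogen atoms. The reactant `C=[N:5]C(=[CH2:7])C` is a neutral open chain of five non-hydrogen atoms, four of them carbon and one nitrogen. N5 carries no hydrogen: a double bond joins it to a terminal methylene group, and a single bond joins it to the carbon bearing the methyl group. That carbon is joined by a double bond to C7, a second terminal methylene carbon, and H7 is one of the two hydrogens on C7. N5 and C7 share no bond, and neither atom bears a formal charge. In this step the C7-H7 bond breaks and the N5-H7 bond forms. Both changing bonds end at H7, so a single hydrogen changes its partner from carbon to nitrogen, and one molecule gives one molecule. The product `[H]/[C-:7]=C(\C)[NH+:5]=C` has the former H7 on N5, which now bears a formal positive charge, and C7 now bears one hydrogen and a formal negative charge. The product as a whole is neutral, its two formal charges being equal and opposite. B3LYP-D3(BJ)/def2-SVP for energies, geometries and harmonic frequencies alike, an ideal gas at 298.15 K and 1 atm; in this class one molecule passes through the saddle point, and barriers count from the minimum at the reactant end of the path. To the electronic barrier are added the changes in zero-point energy and thermal enthalpy and the entropy term, which is minus the temperature times the change in entropy. This step's barrier: 65.2 kcal/mol in electronic energy, 61.9 kcal/mol in free energy; the correction is -3.3 kcal/mol. 197 steps of the class are counted: their median correction is -3.7 kcal/mol, and four of five run from -4.4 kcal/mol to -3.0 kcal/mol; this step's correction lies inside that range. On a further step of the class take 3.7 kcal/mol off the electronic barrier and keep a margin of 0.7 kcal/mol: that held in at least four of five counted steps. What the median correction gives here, 61.5 kcal/mol, misses the computed 61.9 kcal/mol by 0.4 kcal/mol: inside the margin.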